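`CC(=O)[N-:3][N+:2](C)=[CH2:8].OC[C:6]#[CH:1]>>CC(=O)[N:3]1[N:2](C)[CH2:8][CH:1]=[C:6]1CO`

`CC(=O)[N-:3][N+:2](C)=[CH2:8].C[C:6]#[CH:1]>>CC(=O)[N:3]1[N:2](C)[CH2:8][CH:1]=[C:6]1C`

Read from left to right, both reactions drawn here are of one class: each is a 1,3-dipolar cycloaddition of an azomethine imine to an alkyne.

The two structures differ at one position: the group on C6 of the alkyne is hydroxymethyl in the hydroxymethyl member and methyl in the methyl member. C6 is itself a reacting atom, so the varied group sits directly on an atom that gains a bond. The alkyne is propargyl alcohol in the hydroxymethyl member and propyne in the methyl member, and in each of them the other alkyne carbon, C1, is a terminal carbon bearing one hydrogen. The partner is the same azomethine imine in both members. In it, N2 carries a methyl group, a formal positive charge and a double bond to the methylene carbon C8, while N3 carries a formal negative charge and an acetyl group. In both members two bonds form, C8-C1 and N3-C6, and no bond breaks. C8-N2 drops to a single bond, and C1-C6 drops from a triple to a double bond. Each product is a neutral five-membered ring with two adjacent nitrogen atoms and one carbon-carbon double bond. The ring runs through N3, N2, C8, C1 and C6, with the acetyl group on N3, the methyl group on N2 and the varied group on C6.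

Either member's barrier starts from the separated molecules; the barriers are given in electronic energy, all of them at B3LYP-D3(BJ)/def2-SVP; one set of geometries, from the gas phase, serves both media; no lower barrier is named where the two lie within 1.0 kcal/mol. For the hydroxymethyl member the barrier in the gas phase is 3.0 kcal/mol, for the methyl member it is 8.8 kcal/mol, a gap of 5.8 kcal/mol with the hydroxymethyl member as the lower. The hydroxymethyl member's barrier stands at 4.2 kcal/mol and the methyl member's at 11.0 kcal/mol in a conductor-like polarizable continuum model of acetonitrile: the hydroxymethyl member has the lower barrier, by 6.8 kcal/mol. Going from the gas phase to the conductor-like model of acetonitrile, the barrier of the hydroxymethyl member moves by +1.2 kcal/mol, that of the methyl member by +2.2 kcal/mol; the methyl member's barrier less the hydroxymethyl member's makes a gap of +5.8 kcal/mol before the change and of +6.8 kcal/mol after, a move of 1.0 kcal/mol. Among 150 counted pairs that 171 reactions of the class form, a single barrier moves by a median of 3.3 kcal/mol, the gap of a pair by a median of 0.6 kcal/mol, signs left aside; eight of ten gaps stay within 1.2 kcal/mol; the order that is called in the gas phase, in 104 pairs, stands in the conductor-like model of acetonitrile in 83, is turned round in none and is too close to call in 21; this pair is among those counted. As for a further pair of this class, what the gap is in the gas phase serves as the estimate in the conductor-like model of acetonitrile, and eight of ten stay within 1.2 kcal/mol of that; against a gap's 0.6 kcal/mol, a barrier's own median move is 3.3 kcal/mol: twice as much or more; these numbers are on the change of medium alone, not on how true the continuum model is. Here the gap moves by 1.0 kcal/mol, which is within the allowance of 1.2 kcal/mol; and the order stands: the lower barrier is the hydroxymethyl member's in the gas phase and in the conductor-like model of acetonitrile.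

How often such an estimate holds was counted on some computed cases of the class; for further cases it may hold less often.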